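Start with what sits on the reacting atoms. The dipole `C[N-:7][N+:6]#[C:2]C(F)(F)F` has three atoms in a row, C2, N6 and N7. C2 carries the trifluoromethyl group. N7 carries a methyl group and the formal negative charge, and N6 between them carries the formal positive charge. The alkene `O=[N+]([O-])[CH:5]=[CH2:1]` has two different ends: C5 holds the nitro group, and C1 is a plain methylene end.

The two ends of the dipole can meet the two ends of the alkene in two ways. On the substituted carbon at carbon path, C2-C5 forms and N7-C1 forms, which gives `C[N:7]1[CH2:1][C@@H:5]([N+](=O)[O-])[C:2](C(F)(F)F)=[N:6]1`, with the nitro group on the ring carbon next to the one that bears the trifluoromethyl group. On the substituted carbon at nitrogen path, C2-C1 forms and N7-C5 forms, which gives `CN1N=C(C(F)(F)F)C[C@@H]1[N+](=O)[O-]`, with the nitro group on the ring carbon next to the methylated nitrogen. Either product is a ring of five atoms as drawn.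

What would one say from the structures alone? The forecaster reasoned that the nucleophilic character of the dipole should sit on C2 and not on N7. It thought that the trifluoromethyl group would make the dipole a poorer nucleophile overall, but that this would leave C2 as the reactive end. On the alkene side the forecaster argued that the nitro group should make C1 the electrophilic end. The forecaster reasoned that the best electronic pairing would therefore be C2 with C1 and N7 with C5. It also expected the trifluoromethyl and nitro groups to get in each other's way where C2 has to approach C5. The forecaster expected that the substituted carbon at nitrogen path would have the lower barrier, by a clear gap that should still stay limited.

A word on the convention: what follows is electronic energy at ωB97M-V/def2-TZVP on geometries from B3LYP-D3(BJ)/def2-SVP in the gas phase wherever nothing else is named, with each barrier counted from the separated molecules. On the choice of path, the blind forecast that the substituted carbon at nitrogen path would have the lower barrier holds: the barrier in electronic energy above the separated molecules at ωB97M-V/def2-TZVP//B3LYP-D3(BJ)/def2-SVP in the gas phase on the substituted carbon at nitrogen path, 0.0 kcal/mol, is lower than that on the substituted carbon at carbon path, 2.5 kcal/mol. The blind forecast of 3.0 kcal/mol for the gap by which the substituted carbon at nitrogen path would lie below the other, both barriers taken in electronic energy above the separated molecules at ωB97M-V/def2-TZVP//B3LYP-D3(BJ)/def2-SVP in the gas phase, came out 0.5 kcal/mol too large, which counts as a hit.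

Stated as the calculation has it, the barrier in electronic energy above the separated molecules at ωB97M-V/def2-TZVP//B3LYP-D3(BJ)/def2-SVP in the gas phase of the substituted carbon at nitrogen path lies 2.5 kcal/mol below that of the substituted carbon at carbon path. Among the two routes, the substituted carbon at nitrogen path is favoured over the substituted carbon at carbon path, of the paths computed. The geometry's own level offers a second look: the barrier in electronic energy above the separated molecules at B3LYP-D3(BJ)/def2-SVP in the gas phase on the substituted carbon at nitrogen path, -5.8 kcal/mol, is lower than that on the substituted carbon at carbon path, -1.9 kcal/mol.

The products differ in energy as well: the reaction energy in electronic energy between the separate, relaxed molecules of the two sides at ωB97M-V/def2-TZVP//B3LYP-D3(BJ)/def2-SVP in the gas phase on the substituted carbon at carbon path, -71.1 kcal/mol, is higher than that on the substituted carbon at nitrogen path, -75.4 kcal/mol.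

Now to the two saddle points, each with its five reacting atoms in a ring. For what comes next, by bond order is meant the Wiberg bond order in the IAO basis, by charge the IAO charge, at B3LYP-D3(BJ)/def2-SVP. As to where they lie along the way, the transition state is early in both paths. There is much that they share: the two paths are about the same in the mean share of their change in bond order that the two forming bonds have made, the charge on C2 and the charge on N7, all at the transition state. The alkene carbons come next. One saddle point shows -0.12 e on C5 at the transition state of the substituted carbon at carbon path and -0.26 e on C1. Its rival shows -0.25 e on C1 at the transition state of the substituted carbon at nitrogen path and -0.13 e on C5.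

What is left is how evenly the bonding changes go within each saddle point. In the calculation, at the transition state of the substituted carbon at carbon path, N7-C1 and C2-C5 are about equally far along. Set side by side, the synchronicity at the transition state of the substituted carbon at nitrogen path, 0.65, is smaller than that at the transition state of the substituted carbon at carbon path, 0.92.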